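Let me read the drawing. The partners are `CC[C:4](C)=[N+:3]=[N-:1]` and `c1cc([C:7]#[CH:8])ccn1`. On one side, C4 carries a methyl group and an ethyl group. C4 is joined to N3, and N3 to N1 at the end of the chain. On the other side, C7 carries the pyridine ring and C8 carries one hydrogen. A triple bond joins those two carbons. Its two ends are distinct, and that gives me a fork.

C4 and N1 are the ends of the three-atom chain. Each has to bond to one end of the triple bond. I see two pairings. One is `CC[C:4](C)=[N+:3]=[N-:1].c1cc([C:7]#[CH:8])ccn1>>CC[C@:4]1(C)[N:3]=[N:1][C:7](c2ccncc2)=[CH:8]1`. There C4-C8 forms and N1-C7 forms. The ring-bearing carbon C7 ends up on nitrogen, and I call this the substituted carbon at nitrogen path. The other is `CC[C:4](C)=[N+:3]=[N-:1].c1cc([C:7]#[CH:8])ccn1>>CC[C@@:4]1(C)[N:3]=[N:1][CH:8]=[C:7]1c1ccncc1`. There C4-C7 forms and N1-C8 forms. C7 now sits next to C4, with its methyl and ethyl groups, and I call this the substituted carbon at carbon path.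

I write down what both share. Each product holds a five-membered ring. In each, C4-N3 drops to a single bond. In each, the triple bond between C7 and C8 ends as a double bond in the ring. The pairings differ in where the pyridine ring stands.

Before I go on, I fix my terms: by bond order is meant the Wiberg bond order in the IAO basis, by charge the IAO charge, at B3LYP-D3(BJ)/def2-SVP. Now my questions. How high is each barrier? How evenly do the two new bonds come along on each path? Which of them has come further? What do the two carbons of the old triple bond carry at each transition state?

I start with the heights. The setting, unless another is named: electronic energy, ωB97M-V/def2-TZVP//B3LYP-D3(BJ)/def2-SVP, the gas phase, with a barrier measured from the separated molecules. Both pairings now get their figure. The barrier in electronic energy above the separated molecules at ωB97M-V/def2-TZVP//B3LYP-D3(BJ)/def2-SVP in the gas phase on the substituted carbon at nitrogen path, 9.5 kcal/mol, and that on the substituted carbon at carbon path, 10.2 kcal/mol, are about the same. I put the gap into words next. The barrier in electronic energy above the separated molecules at ωB97M-V/def2-TZVP//B3LYP-D3(BJ)/def2-SVP in the gas phase of the substituted carbon at carbon path and that of the substituted carbon at nitrogen path lie 0.7 kcal/mol apart, which counts as about the same. Does that gap name one pairing? The substituted carbon at nitrogen path and the substituted carbon at carbon path lie too close to name a winner.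

I move to the transition states. On both paths the reacting atoms form a ring of five atoms there. Where along the way do these structures sit? The transition state is early in both paths. What do the two paths share at that point? The two paths are about the same in the mean share of their change in bond order that the two forming bonds have made, the charge on C4 and the charge on N1, all at the transition state.

I spend my attention on what differs. How even is the bond making? The synchronicity at the transition state of the substituted carbon at nitrogen path, 0.67, is smaller than that at the transition state of the substituted carbon at carbon path, 0.93. I take the bonds pair by pair. At the transition state of the substituted carbon at nitrogen path, C4-C8 is further along than N1-C7. Now the other pairing. N1-C8 and C4-C7 are about equally far along at the transition state of the substituted carbon at carbon path.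

Next I look at C7 and C8. I read C8 with a charge of -0.23 e at the transition state of the substituted carbon at nitrogen path and C7 with a charge of -0.07 e. Beside them I set C7 with a charge of -0.09 e at the transition state of the substituted carbon at carbon path and C8 with a charge of -0.21 e.

Now the two ring products themselves. The reaction energy in electronic energy between the separate, relaxed molecules of the two sides at ωB97M-V/def2-TZVP//B3LYP-D3(BJ)/def2-SVP in the gas phase on the substituted carbon at carbon path, -60.1 kcal/mol, is higher than that on the substituted carbon at nitrogen path, -61.6 kcal/mol. I repeat the barrier comparison at the level of the geometries: the barrier in electronic energy above the separated molecules at B3LYP-D3(BJ)/def2-SVP in the gas phase on the substituted carbon at nitrogen path, 5.9 kcal/mol, and that on the substituted carbon at carbon path, 6.8 kcal/mol, are about the same.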